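All the forecaster had to go on were the drawn structures and the list of bonds that change; the energies and distances of the calculation stayed hidden from it. The step as drawn is `C(C#CCCC)[N:8]1CC[C@@H](C1)NC(c1cc2c(ncs2)cc1)=O.[CH3:1][Br:3]>>CCCC#CC[N@@+:8]1([CH3:1])CC[C@H](NC(=O)c2ccc3ncsc3c2)C1.[Br-:3]`. The substrate has a five-membered ring holding one nitrogen, with an amide on one ring carbon and a chain with a carbon-carbon triple bond on the nitrogen. The other partner is the bromomethane, a single carbon carrying bromine. Between the two sides N8-C1 forms and C1-Br3 breaks, so N8 carries a positive charge in the product and the bromine is a bromide ion. The drawing shows a displacement of halide from an alkyl halide by a tertiary amine.

From the structures the forecaster reasoned that the lone pair on N8 would attack C1 from the back. It argued that making a charged pair from two neutral partners would cost energy. The forecaster thought that a good leaving group, an open methyl carbon and a strong amine nucleophile would bring the barrier down. It thought the amide hydrogen might help the departing bromide, but it argued that contacts between the partners in the reactant would cancel part of that help. For the geometry, the forecaster expected a strongly stretched C1-Br3 bond because the bromine would need to gain much bromide character. It pictured N8-C1 as well developed but longer than a finished bond. The forecaster concluded with one figure for the barrier and one for each of the two bonds.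

Now to the numbers. The source of the geometries and energies is a neural network potential, OrbMol v2. The scale is gas-phase electronic energy, from the complex of the two partners, if nothing else is said. How high is the step? The calculation returns a barrier of 23.4 kcal/mol. The blind forecast of 16.0 kcal/mol for the barrier lies 7.4 kcal/mol under the calculated value. The barrier rests on a single starting conformer.

Next comes the state of the two bonds at the top of that climb. GFN2-xTB gave the Wiberg bond orders and the charges. The saddle point has N8-C1 with a bond order of 0.37 in the transition state and C1-Br3 with a bond order of 0.56. As for the two partners, the substrate has given up charge at the transition state, and the bromomethane has taken up charge at the transition state.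

Now the distances, one bond at a time. On the bromine side the reactant shows C1-Br3 of length 1.94 Å at the start of the path, and the saddle point shows C1-Br3 of length 2.47 Å at the saddle point. The guess of 2.50 Å for C1-Br3 is 0.03 Å longer than the calculated value. On the nitrogen side the saddle point shows N8-C1 of length 1.98 Å in the transition structure, and the product shows N8-C1 at 1.50 Å at the end of the path. The blind guess of 2.10 Å for N8-C1 in the transition structure is 0.12 Å longer than the calculated value. The potential was trained to match ωB97M-V with def2-TZVPD.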